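The reactant end of the path holds the azide `c1ccc(C[N:8]=[N+:9]=[N-:4])cc1` and the alkyne `C[C:5]#[C:6]Br`, and the product end holds `C[c:5]1[n:4][n:9][n:8](Cc2ccccc2)[c:6]1Br`. As drawn, from left to right, this step is a 1,3-dipolar cycloaddition of an azide to an alkyne. In the azide, a methylene group links the phenyl ring to N8, and the chain runs on from N8 through N9 to N4. As drawn, N8-N9 and N9-N4 are double bonds, N9 carries a formal positive charge and N4 a formal negative charge. In the alkyne, C5 and C6 are joined by a triple bond; C5 bears a methyl group and C6 bears a bromine atom. Every atom of the two molecules reappears in the product, whose new ring holds five atoms: C5, N4, N9, N8 and C6. Two bonds form, N8-C6 and N4-C5. The drawing thus pairs the benzyl-bearing N8 with the bromine-bearing C6, and the terminal N4 with the methyl-bearing C5. The benzyl group stays on N8, the methyl group on C5 and the bromine atom on C6, and C6-C5 stands in the product as a ring bond between the two substituted carbons. Two matters stay open in the drawing: the height and place of the energy maximum, and the way the two new bonds progress relative to each other. For what comes next, the level is B3LYP-D3(BJ)/def2-SVP in the gas phase, the energies are given in electronic energy and a barrier is counted from the complex of the two partners, unless something else is named. Charges are IAO charges and bond orders are Wiberg bond orders in the IAO basis. The distances to follow are those between N8 and C6 and between N4 and C5. 24% into the stretch of the path in which the bonds change, the electronic energy at B3LYP-D3(BJ)/def2-SVP in the gas phase stands at 21.0 kcal/mol above the complex of the two partners; N8-C6 is 2.22 Å long (bond order 0.23), N4-C5 is 2.29 Å long (0.22). Where does the transition state lie? 28% of the stretch of the path in which the bonds change lies before the transition state. Judged by how far the bond changes have come at the transition state, 21% on average (under 40% early, over 60% late), the transition state is early; the per cent of the stretch says where it lies on the way, which is another measure. The transition state itself carries a 21.2 kcal/mol barrier in electronic energy above the complex of the two partners at B3LYP-D3(BJ)/def2-SVP in the gas phase. Beside that value stands a 24.7 kcal/mol barrier in electronic energy above the complex of the two partners at ωB97M-V/def2-TZVP//B3LYP-D3(BJ)/def2-SVP in the gas phase. The path runs in one stage. How do N8-C6 and N4-C5 compare at the transition state? At the transition state, N8-C6 and N4-C5 are about equally far along. The next point concerns the same atoms, N8, C6, N4 and C5. 50% into the stretch of the path in which the bonds change, the electronic energy at B3LYP-D3(BJ)/def2-SVP in the gas phase stands at 12.8 kcal/mol above the complex of the two partners; N8-C6 is 1.95 Å long (bond order 0.57), N4-C5 is 1.99 Å long (0.57). The path goes on beyond the point at 50% of that stretch: the energy there is still 83.1 kcal/mol above the minimum at the product end of the path. The calculation gives a reaction energy that comes to -70.3 kcal/mol in electronic energy between the minima at the two ends of the path at B3LYP-D3(BJ)/def2-SVP in the gas phase. Do N8-C6 and N4-C5 change together or one after the other? Along the path N8-C6 and N4-C5 change together. N8-C6 has made half of its change by 53% of the stretch of the path in which the bonds change, and N4-C5 has made half of its change by 56% of that stretch.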